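Student: In `C=NC(C)NCCO`, how do two hydrogens get from the alcohol end to the imine end, and where along the way does the energy peak?

Tutor: Start with what the drawing shows. With labels the reactant is `CC(NC[CH2:1][OH:2])[N:8]=[CH2:7]`. C1 is the carbon that bears the hydroxyl oxygen O2, the hydrogen H1 and a methylene group. That methylene group leads to an amine nitrogen, and this nitrogen is bonded to a carbon that carries a methyl group. The same carbon bears the imine nitrogen N8, which is doubly bonded to the terminal methylene carbon C7. The hydroxyl hydrogen is H2.

Now compare with the product, `CC(NC[CH:1]=[O:2])[NH:8][CH3:7]`. C1-H1 breaks and O2-H2 breaks. N8-H1 forms and C7-H2 forms. C1-O2 rises to a double bond, and C7-N8 drops to a single bond. An aldehyde and a methylamino group result. The atoms C1, H1, N8, C7, H2 and O2 make up the ring of six atoms at the transition state.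

What would somebody say who had only these drawings? The forecaster reasoned that both hydrogens travel against their natural polarity. It reasoned that the hydrogen on carbon should prefer the imine carbon, while the acidic hydroxyl hydrogen should prefer the basic nitrogen. The forecaster thought that the tether would give scant help and would mainly constrain the ring. From the mismatch and the constrained ring it expected a high barrier. The forecaster judged the overall exchange to be close to thermoneutral, so it expected the transition state near the middle of the path. The forecaster argued that the hydroxyl hydrogen should be the more mobile one, so O2-H2 should loosen ahead of C1-H1, which it mistook for the stiffer bond (an alcohol O-H is in fact stiffer than a C-H). It expected a single transition state whose descent would show two distinguishable stages.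

Now follow the path itself. Two conventions are needed: barriers are counted from the minimum at the reactant end of the path; unless something else is named they are given in electronic energy, in the gas phase, at B3LYP-D3(BJ)/def2-SVP. Also, the bond orders are of Wiberg's kind, in the IAO basis and the charges are IAO charges.

Look at the four bonds to H1 and H2 on the way up the climb: 25% into the stretch of the path in which the bonds change, the electronic energy at B3LYP-D3(BJ)/def2-SVP in the gas phase stands at 33.0 kcal/mol above the minimum at the reactant end of the path; C7-H2 is 1.67 Å long (bond order 0.12), N8-H1 is 1.51 Å long (0.18), O2-H2 is 0.99 Å long (0.76), C1-H1 is 1.13 Å long (0.75).

Next, ask where the top is. In the calculation, the transition state lies at 46% of the stretch of the path in which the bonds change. On that position, the blind forecast that the transition state would be central holds: judged by how far the bond changes have come, the transition state is central.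

How high is the top? The path peaks with a barrier of 44.8 kcal/mol in electronic energy above the minimum at the reactant end of the path at B3LYP-D3(BJ)/def2-SVP in the gas phase. Single-point energies on the same geometries yield a barrier of 51.8 kcal/mol in electronic energy above the minimum at the reactant end of the path at ωB97M-V/def2-TZVP//B3LYP-D3(BJ)/def2-SVP in the gas phase. As to the height, the blind forecast of 50.0 kcal/mol for the barrier in electronic energy above the minimum at the reactant end of the path at B3LYP-D3(BJ)/def2-SVP in the gas phase came out 5.2 kcal/mol too high.

Which hydrogen is further on its way at the top? For the pair on the side of H1 against the forming bond to carbon, at the transition state, C1-H1 is further along than C7-H2. For the two breaking bonds, at the transition state, O2-H2 is less advanced than C1-H1.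

That concerns one point only, and the sequence over the whole path is a separate matter. The blind forecast that O2-H2 would change before C1-H1 along the path stays open: the calculation does not settle it.

Then there is the question of how the bond changes are spread along the path. Regarding this spread, the forecast that the path would run in two stages does not hold: along the path the bonds change in one stage.

Finally, look at the same four bonds near the product end, where the former H1 sits on N8 and the former H2 on C7: 96% into the stretch of the path in which the bonds change, the electronic energy at B3LYP-D3(BJ)/def2-SVP in the gas phase stands at 9.7 kcal/mol above the minimum at the reactant end of the path; C7-H2 is 1.10 Å long (bond order 0.87), N8-H1 is 1.03 Å long (0.88), O2-H2 is 1.71 Å long (0.07), C1-H1 is 1.96 Å long (0.03).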